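To the forecaster the first thought was a cycloaddition in a single stroke, in which the three-atom unit of one molecule would close a ring with the triple bond of the other. The labelled reaction is `CC(=O)[C:6]#[N+:8][O-:4].CC[C:2]#[C:7]C(=O)OC>>CC[c:2]1[o:4][n:8][c:6](C(C)=O)[c:7]1C(=O)OC`. As drawn, C6-C7 forms and O4-C2 forms, and the product holds a ring of five atoms.

What would the climb cost? The forecaster reasoned that the acetyl group on the one molecule and the ester group on the other should leave both short of electrons. It reasoned that the orbitals would therefore be poorly paired and that the barrier should stand somewhat above that of a plain terminal alkyne. The forecaster thought that bending a triple bond should cost more than bending a double bond, and that the ethyl group near the oxygen end would add a little to the cost.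

How long would the two new bonds be at the saddle point? The forecaster argued that the carbon-carbon contact should join the bigger orbital lobes and the more polarizable atoms, so that it would be the shorter of the two. The forecaster pictured the oxygen lobe as tighter, so that the contact to the carbon bearing the ethyl group should stay longer.

Where along the path would the saddle point lie? The forecaster reasoned that a great release of energy on closing the ring should put it early, with both new bonds expected to be stretched against their final lengths.

Now the names used from here on: partner A is `CC(=O)[C:6]#[N+:8][O-:4]`, which bears O4, C6 and N8, and partner B is `CC[C:2]#[C:7]C(=O)OC`, which bears C2 and C7.

The geometry comes before any energy. The optimised saddle point has C6-C7 at 2.25 Å at the transition state, and the bond ends as C6-C7 at 1.44 Å at the product end of the path. On this carbon-carbon distance, the blind forecast of 2.15 Å for C6-C7 at the transition state came out 0.10 Å too short, which counts as a hit.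

The oxygen end is the next question. Here the structure shows O4-C2 at 2.41 Å, against O4-C2 at 1.34 Å at the product end of the path. The blind forecast of 2.55 Å for O4-C2 at the transition state came out 0.14 Å too long, which counts as a hit.

How much bonding do these distances hold? A convention is needed: the charges are IAO charges and the bond orders are of Wiberg's kind, in the IAO basis, at B3LYP-D3(BJ)/def2-SVP. By that count C6-C7 has made 20% of its change in bond order at the transition state, and O4-C2 has made 14% of its change in bond order. For the pair, the two forming bonds have made 17% of their change in bond order on average. As to the place of the saddle point on the path, the blind forecast that the transition state would be early holds: the saddle point is early.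

What does reaching this shape cost each molecule? For the energies, barriers are counted from the separated molecules; unless something else is named they are given in electronic energy, in the gas phase, at ωB97M-V/def2-TZVP//B3LYP-D3(BJ)/def2-SVP. In the calculation, the 15.6 kcal/mol of electronic energy to distort partner A, the 6.4 kcal/mol of electronic energy to distort partner B and the electronic interaction energy of -16.0 kcal/mol between them add up to the barrier of 6.0 kcal/mol in electronic energy above the separated molecules at B3LYP-D3(BJ)/def2-SVP in the gas phase.

The ring closure itself comes with a -91.0 kcal/mol reaction energy in electronic energy between the separate, relaxed molecules of the two sides at ωB97M-V/def2-TZVP//B3LYP-D3(BJ)/def2-SVP in the gas phase.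

There remains the height of the climb. The saddle point stands for a 10.1 kcal/mol barrier in electronic energy above the separated molecules at ωB97M-V/def2-TZVP//B3LYP-D3(BJ)/def2-SVP in the gas phase. Against that figure, the blind forecast of 13.0 kcal/mol for the barrier in electronic energy above the separated molecules at ωB97M-V/def2-TZVP//B3LYP-D3(BJ)/def2-SVP in the gas phase came out 2.9 kcal/mol too high.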